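At the reactant end of the path stand two separate molecules, `C[Si](C)(C)[CH:6]=[N+:2]=[N-:3]` and `C[C:4]1=[CH:8]C(=O)OC1=O`. In the diazo compound the carbon C6 bears one hydrogen and the trimethylsilyl group and is drawn with a double bond to N2; N2 carries the formal positive charge and is drawn with a double bond to the terminal N3, which carries the formal negative charge. The anhydride is a ring of five atoms that holds the double bond C8-C4. C4 bears the methyl group and C8 a hydrogen, and each of the two is joined to one carbonyl carbon of the anhydride.

The product `C[Si](C)(C)[C@@H:6]1[N:2]=[N:3][C@:4]2(C)C(=O)OC(=O)[C@H:8]12` tells which bonds must change. C6-C8 forms and N3-C4 forms, so a new ring closes through C6, N2, N3, C4 and C8, fused to the anhydride ring along C8-C4. C6-N2 drops to a single bond, and so does C8-C4. In the product N2 and N3 are drawn with a double bond between them and without formal charges. The reacting atoms form a ring of five atoms at the transition state.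

Several things are open. Does the path hold an intermediate with only one of the new bonds, or does it run through at once? Where on the path does the transition state lie, and how high is it? How far has each new bond come at a given point?

Two conventions are needed for the walk along the path. For the bonds, by bond order is meant the Wiberg bond order in the IAO basis, by charge the IAO charge. For the energies, unless something else is named, an energy here is an electronic energy at B3LYP-D3(BJ)/def2-SVP in the gas phase, and a barrier is counted from the complex of the two partners.

On the question of an intermediate, the path runs in one stage. The place to look now is the pair of gaps between the partners, from C6 to C8 and from N3 to C4. As computed, 24% into the stretch of the path in which the bonds change, the electronic energy at B3LYP-D3(BJ)/def2-SVP in the gas phase stands at 11.0 kcal/mol above the complex of the two partners; C6-C8 is 2.41 Å long (bond order 0.17), N3-C4 is 2.45 Å long (0.12).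

The next thing to look for is the top of the climb. According to the calculation, the transition state comes at 46% of the stretch of the path in which the bonds change, and judged by how far the bond changes have come, the transition state is early. Its height comes out as a barrier of 15.4 kcal/mol in electronic energy above the complex of the two partners at B3LYP-D3(BJ)/def2-SVP in the gas phase. A single-point energy on the same geometries yields a barrier of 17.4 kcal/mol in electronic energy above the complex of the two partners at ωB97M-V/def2-TZVP//B3LYP-D3(BJ)/def2-SVP in the gas phase.

Beyond the top, each new bond can be followed by its bond order. For the carbon-carbon bond, C6-C8 is half changed at 50% of the stretch of the path in which the bonds change. For the nitrogen-carbon bond, N3-C4 is half changed at 61% of that stretch.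

What remains is the product end, where the new ring is to be inspected for the lengths of its two new bonds and for the energy relative to the starting complex. There, 98% into the stretch of the path in which the bonds change, the electronic energy at B3LYP-D3(BJ)/def2-SVP in the gas phase stands at 9.7 kcal/mol below the complex of the two partners; C6-C8 is 1.59 Å long (bond order 0.94), N3-C4 is 1.64 Å long (0.84).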